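Take `CO/[CH:6]=[CH:9]/[CH:7]=[CH2:8].CCOC(=O)[C:1]#[C:2]C(F)(F)F>>CCOC(=O)[C:1]1=[C:2](C(F)(F)F)[C@@H:6](OC)[CH:9]=[CH:7][CH2:8]1`. Two bonds have to be made, C8-C1 and C6-C2, and the drawing shows none breaking outright. C1 carries the ester group and C2 the trifluoromethyl group, while C6 carries the methoxy group and C8 is the methylene end of `[CH2:8]=[CH:7]/[CH:9]=[CH:6]/OC`. Along the chain, C8-C7 drops to a single bond, C9-C6 drops to a single bond and C7-C9 rises to a double bond. C1-C2 goes from a triple bond to a double bond. C1 is joined to C8 and C2 to C6, so a ring of six carbons closes in the product. The step drawn here, read from left to right, is a Diels-Alder reaction with an alkyne as the dienophile. Turning an acyl group about its bond to the alkyne carbon can give more than one saddle point, and only one of them is given here, so its barrier is not shown to be the lowest; in a check of twelve reactions of ester and ketone alkynes (b3lyp-d3bj with def2-svp, three starts each, one group turned) two or three were found, the next about as high as the lowest on ten.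

The saddle point and the minima on both sides were optimised at B3LYP-D3(BJ)/def2-SVP, and every other level here is a single point on those structures. Anyone planning around a barrier wants two things from this. How high is the climb to make C8-C1 and C6-C2, and how much energy comes out at the end? And how far do those two numbers differ from level to level?

The setting, unless another is named: electronic energy, B3LYP-D3(BJ)/def2-SVP, the gas phase, with a barrier measured from the separated molecules. Starting there, the step costs a 7.3 kcal/mol barrier above the separated molecules, in electronic energy at B3LYP-D3(BJ)/def2-SVP in the gas phase. The whole step comes out as a -67.1 kcal/mol reaction energy between the separate, relaxed molecules of the two sides, in electronic energy at B3LYP-D3(BJ)/def2-SVP in the gas phase.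

Now the single points, taken one at a time. The opening one gives a 16.9 kcal/mol barrier above the separated molecules, in electronic energy at B3LYP/6-31G(d)//B3LYP-D3(BJ)/def2-SVP in the gas phase. Its figure for the whole step is a -56.3 kcal/mol reaction energy between the separate, relaxed molecules of the two sides, in electronic energy at B3LYP/6-31G(d)//B3LYP-D3(BJ)/def2-SVP in the gas phase. As for the shift, from B3LYP-D3(BJ)/def2-SVP to B3LYP/6-31G(d)//B3LYP-D3(BJ)/def2-SVP the barrier, counted from the separated molecules, rises by 9.6 kcal/mol; both barriers are in electronic energy in the gas phase.

The second single point puts the step at a 10.2 kcal/mol barrier above the separated molecules, in electronic energy at M06-2X/6-31G(d)//B3LYP-D3(BJ)/def2-SVP in the gas phase. The overall balance there stands at a -71.6 kcal/mol reaction energy between the separate, relaxed molecules of the two sides, in electronic energy at M06-2X/6-31G(d)//B3LYP-D3(BJ)/def2-SVP in the gas phase. Its shift reads plainly enough: from B3LYP-D3(BJ)/def2-SVP to M06-2X/6-31G(d)//B3LYP-D3(BJ)/def2-SVP the barrier, counted from the separated molecules, rises by 2.9 kcal/mol; both barriers are in electronic energy in the gas phase.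

The third brings a larger basis set by name and yields a 13.6 kcal/mol barrier above the separated molecules, in electronic energy at ωB97X-D/6-311+G(d,p)//B3LYP-D3(BJ)/def2-SVP in the gas phase. For the whole step it has a -67.1 kcal/mol reaction energy between the separate, relaxed molecules of the two sides, in electronic energy at ωB97X-D/6-311+G(d,p)//B3LYP-D3(BJ)/def2-SVP in the gas phase. Last comes its shift: from B3LYP-D3(BJ)/def2-SVP to ωB97X-D/6-311+G(d,p)//B3LYP-D3(BJ)/def2-SVP the barrier, counted from the separated molecules, rises by 6.3 kcal/mol; both barriers are in electronic energy in the gas phase.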